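Let us start at the board with the hydrogen member, drawn whole: `[CH:9]#[N+:6][S-:3].CC[C:7](C=O)=[CH2:4]>>CC[C@@:7]1(C=O)[S:3][N:6]=[CH:9][CH2:4]1`. On the left stands `[CH:9]#[N+:6][S-:3]`, a chain of three atoms, C9, N6 and S3, with a hydrogen on C9, a formal positive charge on N6 and a formal negative charge on S3. Its partner is `[CH2:4]=[C:7](C=O)CC`. In that alkene, C7 carries an ethyl group and an aldehyde group, while C4 is a plain methylene end.

Now we read across the arrow. C9-C4 forms and S3-C7 forms in the same step, and C4-C7 drops to a single bond. C9-N6 is drawn as a triple bond on the left and as a double bond on the right. The product as drawn, `CC[C@]1(C=O)CC=NS1`, holds a five-membered ring with sulfur bonded to nitrogen.

What varies along the series sits on C9, and the alkene stays the same throughout. Beside the hydrogen member we write the difluoromethyl member with `FC(F)[C:9]#[N+:6][S-:3]`, the cyanomethyl member with `N#CC[C:9]#[N+:6][S-:3]` and the methyl member with `C[C:9]#[N+:6][S-:3]`. The group is attached at the atom that closes onto C4, at the opposite end of the dipole from S3. We can sort the members by what touches C9. The hydrogen member has no carbon group there. The other three each have one, and we look at what that carbon bears: two fluorines and a hydrogen in the difluoromethyl member, a cyano group and two hydrogens in the cyanomethyl member, three hydrogens in the methyl member.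

Before we write any energy, let us retell a blind forecast made from these structures. The forecaster reasoned that the conjugated aldehyde would leave the alkene electron-poor. It expected that the filled orbitals of the dipole would donate into the empty orbital of the alkene. The forecaster argued that groups pulling electron density out of the dipole would lower its filled orbital, weaken this interaction and raise the barrier. The forecaster judged that hydrogen would give the lowest barrier. The forecaster expected that methyl would sit just above hydrogen. It reasoned that the cyanomethyl group would withdraw through its methylene and raise the barrier clearly. It reasoned that the two fluorines of the difluoromethyl group would give the strongest inductive withdrawal and the highest barrier.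

One convention belongs on the board at this point: barriers are counted from the separated molecules; unless something else is named they are given in electronic energy, in the gas phase, at ωB97M-V/def2-TZVP//B3LYP-D3(BJ)/def2-SVP.

Turning to the four computed barriers, the blind forecast that the barriers would rise in the order the hydrogen member, the methyl member, the cyanomethyl member and the difluoromethyl member does not hold: in rising order of the barrier in electronic energy above the separated molecules at ωB97M-V/def2-TZVP//B3LYP-D3(BJ)/def2-SVP in the gas phase: the cyanomethyl member, 4.7 kcal/mol, and the difluoromethyl member, 5.2 kcal/mol, about the same; the hydrogen member, 7.7 kcal/mol, and the methyl member, 7.9 kcal/mol, about the same. These four values span a range of 3.2 kcal/mol between the lowest and the highest value of the barrier in electronic energy above the separated molecules at ωB97M-V/def2-TZVP//B3LYP-D3(BJ)/def2-SVP in the gas phase in the series. Beside it we write a range of 2.7 kcal/mol between the lowest and the highest value of the barrier in electronic energy above the separated molecules at B3LYP-D3(BJ)/def2-SVP in the gas phase in the series.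

Next we look past the saddle point to the other side of the reaction, at the energy of each ring closure. In rising order of the reaction energy in electronic energy between the separate, relaxed molecules of the two sides at ωB97M-V/def2-TZVP//B3LYP-D3(BJ)/def2-SVP in the gas phase: the difluoromethyl member, -57.7 kcal/mol, and the cyanomethyl member, -57.4 kcal/mol, about the same; the hydrogen member, -51.0 kcal/mol; the methyl member, -48.7 kcal/mol.

Does the reaction energy go along with the barrier here?

Among the four members, in every pair that differs in both, the lower barrier in electronic energy above the separated molecules at ωB97M-V/def2-TZVP//B3LYP-D3(BJ)/def2-SVP in the gas phase goes with the lower reaction energy between the separate, relaxed molecules of the two sides.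

Now the distances at the saddle points. The optimised structures have 2.24 Å for C9-C4 and 2.99 Å for S3-C7 at the transition state of the hydrogen member, beside 2.26 Å for C9-C4 and 3.02 Å for S3-C7 at the transition state of the difluoromethyl member. The other two show 2.27 Å for C9-C4 and 2.99 Å for S3-C7 at the transition state of the cyanomethyl member and 2.21 Å for C9-C4 and 2.89 Å for S3-C7 at the transition state of the methyl member.

For the progress of the bonds we need a measure: the bond orders are of Wiberg's kind, in the IAO basis, at B3LYP-D3(BJ)/def2-SVP. On that measure, the transition state is early in all four members. Member by member, the two forming bonds have made 21% of their change in bond order on average at the transition state of the hydrogen member, and the two forming bonds have made 20% of their change in bond order on average at the transition state of the difluoromethyl member. Likewise, the two forming bonds have made 20% of their change in bond order on average at the transition state of the cyanomethyl member, and the two forming bonds have made 23% of their change in bond order on average at the transition state of the methyl member.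

How evenly do the two forming bonds change? For this question the calculation gives a synchronicity of 0.73 at the transition state of the hydrogen member and a synchronicity of 0.74 at the transition state of the difluoromethyl member. Beside them we write a synchronicity of 0.76 at the transition state of the cyanomethyl member and a synchronicity of 0.77 at the transition state of the methyl member.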